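A: Take the bonds to be made and broken in `C[SiH:7](C)[CH2:2]/[CH:6]=[CH:9]/c1ccc(Cl)cc1>>C[SiH:7](C)[C@@H:9](c1ccc(Cl)cc1)[CH:6]=[CH2:2]`. Si7-C9 forms and Si7-C2 breaks.

B: Does silicon keep its count of bonds, then?

A: Yes. On the left Si7 carries two methyl groups, one hydrogen and C2. On the right it carries two methyl groups, one hydrogen and C9.

B: And the carbons between those two attachment points?

A: C2, C6 and C9 make a chain of three carbons, with C6 in the middle. On the left the double bond lies between C6 and C9, and on the right it lies between C2 and C6. So C2-C6 rises to a double bond and C6-C9 drops to a single bond.

B: Does any hydrogen change its place?

A: None does. C2 has two hydrogens on both sides, and C6 and C9 have one each. Silicon is the one atom that changes its carbon partner.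

B: What does the drawing say about C9?

A: C9 carries the chlorophenyl group on both sides, a six-membered ring with chlorine para to C9. On the left C9 is a double-bonded carbon, and the double bond is joined directly to the ring. On the right C9 has four different substituents: silicon, the ring, C6 and hydrogen. It is drawn as a stereocentre with one configuration, and it separates the ring from the double bond.

B: And C2 on the right?

A: It is the methylene end of a vinyl group, and that group hangs on C9.

B: So silicon passes from one end of the chain to the other?

A: Yes. Si7 leaves the methylene end C2 and attaches at C9, the carbon with the ring.

B: No structure was relaxed in a solvent: each number there rests on single points at the gas-phase geometries and is set against the gas phase; energies are electronic, at B3LYP-D3(BJ)/def2-SVP, the barrier counted from the minimum at the reactant end of the path; 0.5 kcal/mol or less counts as about the same.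

A: For this migration of Si7, the calculation gives a barrier of 47.9 kcal/mol in the gas phase.

B: For acetonitrile, the conductor-like model lowers the barrier by 1.5 kcal/mol; SMD lowers it by 1.3 kcal/mol.

A: For toluene, the conductor-like model lowers the barrier by 0.8 kcal/mol; SMD leaves it unchanged to the tenth of a kcal/mol: the second counts as about the same as in the gas phase.

B: In the conductor-like model the barrier comes out 0.7 kcal/mol lower in acetonitrile than in toluene.

A: By charge is meant the IAO charge.

B: The labelled atoms are the silicon Si7 and the three chain carbons C2, C6 and C9, and at them Si7-C9 forms, Si7-C2 breaks, C2-C6 rises to a double bond and C6-C9 drops to a single bond.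

A: The labelled atoms bear 0.16 e more charge, whatever its sign, at the transition state than at the reactant end of the path.

B: Take 100 steps computed alike whose labelled atoms bear over 0.10 e more charge, signs aside, at the transition state: acetonitrile in the conductor-like model lowers the barrier in 62 of them, leaves it about the same in 21 and raises it in 17; this step is among the 62 with the lower barrier; in SMD acetonitrile lowers this step's barrier.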